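`C[S@@:4](=[O:6])[C:2](C)(CCC(=O)C(F)(F)F)[CH3:3]`

The bonds to be made and broken lie among the named atoms S4, O6, C2, C3 and H3 of `C[S@@:4](=[O:6])[C:2](C)(CCC(=O)C(F)(F)F)[CH3:3]>>C[S:4][OH:6].C[C:2](CCC(=O)C(F)(F)F)=[CH2:3]`. The step drawn here, read from left to right, is a sulfoxide syn elimination. The reactant is a sulfoxide with a stereogenic sulfur: S4 bears a methyl group, the oxygen O6 through a drawn double bond, and the carbon C2. C2 is a quaternary carbon. Besides S4, it carries a methyl group, the methyl carbon C3, and a chain of two methylene units that ends in a ketone carbonyl bearing a trifluoromethyl group. C3 holds three hydrogens, and H3 is one of them. Two bonds break and one forms: H3-C3 breaks, C2-S4 breaks, and H3-O6 forms. C3-C2 rises to a double bond, and one molecule gives two. In the sulfur product, methanesulfenic acid, S4 and O6 are joined by a single bond and O6 bears the former H3. In the alkene, C3 is a terminal methylene end, and C2 bears the methyl group and the ketone chain.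
Counted from the reactant at its lowest located minimum: electronic energies, gas phase, geometries from B3LYP-D3(BJ)/def2-SVP throughout. 21.7 kcal/mol at B3LYP/def2-SVP, 22.3 kcal/mol at B3LYP-D3(BJ)/def2-SVP: this step's barrier moves by +0.6 kcal/mol between the two. The moves of 121 steps computed alike in its class have the median +1.0 kcal/mol; eight of ten are found in the span from +0.1 kcal/mol to +2.1 kcal/mol: this step lies inside that span. The class moves by +1.0 kcal/mol in the median, by less than its allowance; on a single step the median may help or not; for a next step computed alike, put the B3LYP-D3(BJ)/def2-SVP barrier at the B3LYP/def2-SVP barrier plus the class's median, allowance 1.1 kcal/mol: among the steps counted the allowance covered eight of ten or more. Left as it stands, this step's 21.7 kcal/mol at B3LYP/def2-SVP lies 0.6 kcal/mol from its barrier at B3LYP-D3(BJ)/def2-SVP; after the median is added the sum, 22.7 kcal/mol, stands 0.4 kcal/mol away, within the allowance. This step is one of the 121 steps counted. On the same geometries the more reliable ωB97M-V/def2-TZVP gives this step a barrier of 34.6 kcal/mol.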